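Question: for the step `Fc1cccc([N+:1]#[C-:6])c1.Cl[c:7]1[n:3][n:2][c:9](Cl)[n:11][n:10]1>>Fc1cccc([N:1]=[C:6]2[C@@:7]3(Cl)[N:3]=[N:2][C@:9]2(Cl)[N:11]=[N:10]3)c1`, how high is the barrier, and by how much does that number differ from one level of theory to another?

The answer starts with the bonds: C6-C7 and C6-C9 have to be made, and no bond breaks as drawn. Both new bonds end on C6, the terminal carbon of the isocyanide, which carries the formal negative charge, while its neighbour N1 carries the formal positive one. C7 and C9 stand opposite each other in the six-membered ring of the tetrazine, and each bears a chlorine. C6 becomes a bridge of a single atom between them, and C7 and C9 each have four neighbours in the product. Two five-membered rings close: C6, C7, N3, N2, C9 and C6, C7, N10, N11, C9. Inside the old ring, C7-N3, C7-N10, C9-N2 and N11-C9 each drop to a single bond, while N2-N3 and N10-N11 each rise to a double bond. C6-N1 is drawn triple on the left and double on the right, and the product carries no formal charges. The step drawn here, read from left to right, is a [4+1] cycloaddition of an isocyanide to a 1,2,4,5-tetrazine.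

The saddle point and the minima on both sides were optimised at B3LYP-D3(BJ)/def2-SVP in the gas phase, and each other level below is a single point on those structures. What does the level of the optimisation give for this step, and what do the other levels give on the same structures?

The setting, unless another is named: electronic energy, B3LYP-D3(BJ)/def2-SVP, the gas phase, with a barrier measured from the separated molecules. For this step, the calculation finds a barrier that comes to 10.2 kcal/mol above the separated molecules, in electronic energy at B3LYP-D3(BJ)/def2-SVP in the gas phase. The balance between its two sides is a reaction energy of -5.5 kcal/mol between the separate, relaxed molecules of the two sides, in electronic energy at B3LYP-D3(BJ)/def2-SVP in the gas phase.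

What does B3LYP/6-31G(d) give on these structures? The step comes out with a barrier that comes to 14.5 kcal/mol above the separated molecules, in electronic energy at B3LYP/6-31G(d)//B3LYP-D3(BJ)/def2-SVP in the gas phase. Its two sides stand apart by a reaction energy of -0.6 kcal/mol between the separate, relaxed molecules of the two sides, in electronic energy at B3LYP/6-31G(d)//B3LYP-D3(BJ)/def2-SVP in the gas phase. In electronic energy in the gas phase, the change from B3LYP-D3(BJ)/def2-SVP to B3LYP/6-31G(d)//B3LYP-D3(BJ)/def2-SVP raises the barrier, counted from the separated molecules, by 4.3 kcal/mol.

And ωB97X-D/def2-TZVP, on the same structures? Here the step has a barrier that comes to 16.3 kcal/mol above the separated molecules, in electronic energy at ωB97X-D/def2-TZVP//B3LYP-D3(BJ)/def2-SVP in the gas phase. For its two sides there is a reaction energy of -4.2 kcal/mol between the separate, relaxed molecules of the two sides, in electronic energy at ωB97X-D/def2-TZVP//B3LYP-D3(BJ)/def2-SVP in the gas phase. In electronic energy in the gas phase, the change from B3LYP-D3(BJ)/def2-SVP to ωB97X-D/def2-TZVP//B3LYP-D3(BJ)/def2-SVP raises the barrier, counted from the separated molecules, by 6.1 kcal/mol.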